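Look first at what sits on the reacting atoms: `[Cl-:2].CCC[CH2:9][N+:7](C)(C)C>>CCC[CH2:9][Cl:2].C[N:7](C)C`. C9 is a methylene carbon that carries a propyl chain. On the left it is bonded to N7, which bears three methyl groups and a formal positive charge, and Cl2 is a free anion. On the right Cl2 sits on C9, N7 keeps its three methyl groups, and neither product carries a formal charge. Two bonds change: Cl2-C9 forms and C9-N7 breaks.

The step drawn here, read from left to right, is a bimolecular nucleophilic substitution at an onium salt by an anion.

What has to be known before any figure is quoted? Two things: which way the energy should go, and what the crossing should cost. The forecaster reasoned that the step would destroy a pair of opposite charges. It expected the medium to stabilise the separated ions strongly and the neutral products only weakly. It judged the new carbon-chlorine bond to be weaker than the lost carbon-nitrogen bond. The forecaster concluded that the forward step would run uphill and that the reverse quaternization would be the favourable direction. The forecaster argued that the barrier must sit above the product energy. It expected a further cost because chloride would lose its solvation and the pentacoordinate carbon would be compressed.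

Those are expectations, and a figure tested against them needs its terms fixed. First the terms: here the level is ωB97M-V/def2-TZVP//B3LYP-D3(BJ)/ma-def2-SVP (with p functions on hydrogen) in a conductor-like polarizable continuum model of acetonitrile, energies are told in electronic energy and a barrier is measured from the separated molecules, save where something else is named; the geometries were optimised in that medium too. The saddle point carries a 33.1 kcal/mol barrier at ωB97M-V/def2-TZVP//B3LYP-D3(BJ)/ma-def2-SVP (with p functions on hydrogen) in a conductor-like polarizable continuum model of acetonitrile, in electronic energy, above the separated molecules. The blind forecast of 35.0 kcal/mol for the barrier in electronic energy above the separated molecules at ωB97M-V/def2-TZVP//B3LYP-D3(BJ)/ma-def2-SVP (with p functions on hydrogen) in a conductor-like polarizable continuum model of acetonitrile turned out 1.9 kcal/mol too high, which counts as a hit.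

A sceptic asks next whether that figure is the barrier or merely one barrier. Zero-point energy is the vibrational energy that a molecule keeps even in its lowest state, and a bare electronic energy leaves it out. How far does that term move the number? Counting it, the calculation arrives at a 30.0 kcal/mol barrier at ωB97M-V/def2-TZVP//B3LYP-D3(BJ)/ma-def2-SVP (with p functions on hydrogen) in a conductor-like polarizable continuum model of acetonitrile, in electronic energy with zero-point energy, above the separated molecules. Enthalpy comes next, with a 30.0 kcal/mol barrier at ωB97M-V/def2-TZVP//B3LYP-D3(BJ)/ma-def2-SVP (with p functions on hydrogen) in a conductor-like polarizable continuum model of acetonitrile, in enthalpy, above the separated molecules. And what stands there once free energy is asked for? The harmonic treatment yields a 36.7 kcal/mol barrier at ωB97M-V/def2-TZVP//B3LYP-D3(BJ)/ma-def2-SVP (with p functions on hydrogen) in a conductor-like polarizable continuum model of acetonitrile, in free energy (harmonic, 1 atm), above the separated molecules. Two choices hide inside that figure, and each has to be checked. The standard state is one of them, and switching it gives a 34.9 kcal/mol barrier at ωB97M-V/def2-TZVP//B3LYP-D3(BJ)/ma-def2-SVP (with p functions on hydrogen) in a conductor-like polarizable continuum model of acetonitrile, in free energy (harmonic, 1 M), above the separated molecules. The treatment of low modes is the other, and the version after Grimme gives a 37.1 kcal/mol barrier at ωB97M-V/def2-TZVP//B3LYP-D3(BJ)/ma-def2-SVP (with p functions on hydrogen) in a conductor-like polarizable continuum model of acetonitrile, in free energy (low modes after Grimme, 1 atm), above the separated molecules. Its companion at the other standard state is a 35.2 kcal/mol barrier at ωB97M-V/def2-TZVP//B3LYP-D3(BJ)/ma-def2-SVP (with p functions on hydrogen) in a conductor-like polarizable continuum model of acetonitrile, in free energy (low modes after Grimme, 1 M), above the separated molecules.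

Every figure so far rests on one method for the energies. What has to be known now is how far the bare barrier moves with that method, the geometries left alone. Level after level on the same structures (the saddle point and the minima on both sides, from B3LYP-D3(BJ)/ma-def2-SVP (with p functions on hydrogen)), the barrier in electronic energy above the separated molecules in a conductor-like polarizable continuum model of acetonitrile reads 33.7 kcal/mol at B3LYP-D3(BJ)/ma-def2-SVP (with p functions on hydrogen), 31.9 kcal/mol at PBE0-D3(BJ)/def2-TZVP, 35.4 kcal/mol at ωB97X-D/def2-TZVP and 33.1 kcal/mol at ωB97M-V/def2-TZVP.

One question remains: where does the step lead? The step has a 19.2 kcal/mol reaction energy at ωB97M-V/def2-TZVP//B3LYP-D3(BJ)/ma-def2-SVP (with p functions on hydrogen) in a conductor-like polarizable continuum model of acetonitrile, in electronic energy, between the minima at the two ends of the path. The calculation adds a 19.4 kcal/mol reaction energy at ωB97M-V/def2-TZVP//B3LYP-D3(BJ)/ma-def2-SVP (with p functions on hydrogen) in a conductor-like polarizable continuum model of acetonitrile, in electronic energy, between the separate, relaxed molecules of the two sides. It also gives a 24.8 kcal/mol reaction energy at B3LYP-D3(BJ)/ma-def2-SVP (with p functions on hydrogen) in a conductor-like polarizable continuum model of acetonitrile, in electronic energy, between the minima at the two ends of the path. The blind forecast of 10.0 kcal/mol for the reaction energy in electronic energy between the separate, relaxed molecules of the two sides at ωB97M-V/def2-TZVP//B3LYP-D3(BJ)/ma-def2-SVP (with p functions on hydrogen) in a conductor-like polarizable continuum model of acetonitrile turned out 9.4 kcal/mol too low.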